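A: Take the bonds to make and break in this reaction: `C[C@H:1](c1ncco1)/[CH:8]=[CH:7]\[CH:5]=[CH2:9]>>C/[C:1](c1ncco1)=[CH:8]/[CH:7]=[CH:5]\[CH3:9]`. H1-C9 forms and H1-C1 breaks.

B: A hydrogen leaves one carbon and arrives on another, then. Which two carbons are they?

A: C1 is the stereocentre of the reactant: it bears H1, a methyl group, the oxazole ring and the chain. That chain runs C8, C7, C5, C9, with double bonds between C8 and C7 and between C5 and C9, and C9 is its terminal methylene carbon.

B: Then C1 and C9 are the two ends of a stretch of five carbons. How is the chain drawn between them?

A: The double bond between C8 and C7 is drawn cis, with C1 and C5 on the same side of it.

B: What becomes of the double bonds when H1 goes over?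

A: They move along the chain. C1-C8 rises to a double bond, C8-C7 drops to a single bond, C7-C5 rises to a double bond and C5-C9 drops to a single bond.

B: And the product?

A: It is `[CH3:9]/[CH:5]=[CH:7]\[CH:8]=[C:1](\C)c1ncco1`. C1 has lost its hydrogen and stops being a stereocentre, and C9 has gone from two hydrogens to three, a methyl group at the new chain end.

B: Does anything change in the ring?

A: The oxazole ring has five atoms, with nitrogen and oxygen among them, and it is joined to C1 through the carbon between those two. Its bonds stay as drawn on both sides of the arrow.

B: How high is the barrier for this shift?

A: No structure was relaxed in a solvent: each number there rests on single points at the gas-phase geometries and is set against the gas phase; energies are electronic, at B3LYP-D3(BJ)/def2-SVP, the barrier counted from the minimum at the reactant end of the path; 0.5 kcal/mol or less counts as about the same. In the calculation, the shift of H1 from C1 to C9 carries a barrier of 31.7 kcal/mol in the gas phase.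

B: In the conductor-like model acetonitrile lowers the barrier by 0.4 kcal/mol and toluene lowers it by 0.2 kcal/mol: both count as about the same as in the gas phase.

A: In SMD acetonitrile lowers the barrier by 0.6 kcal/mol and toluene lowers it by 0.3 kcal/mol: the second counts as about the same as in the gas phase.

B: For each solvent the two continuum models, the conductor-like one and SMD, give barriers within 0.5 kcal/mol of each other.

A: Charges are IAO charges.

B: The named atoms are C1, H1, C9 and the chain carbons C8, C7 and C5, and the bonds that change at them are H1-C1, H1-C9, C1-C8, C8-C7, C7-C5 and C5-C9.

A: The named atoms bear about as much charge, whatever its sign, at the transition state as at the reactant end of the path. Take 100 steps computed alike whose named atoms bear about as much charge, signs aside, at the transition state: acetonitrile in the conductor-like model lowers the barrier in 51 of them, leaves it about the same in 33 and raises it in 16; this step is among the 33 with about the same barrier; in SMD acetonitrile lowers this step's barrier.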